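On seeing `N[C:7]([N+:3]#[C:5][O-])=[CH2:9]` and its ring-closed isomer `N[C:7]1=[N:3][C:5](=O)[CH2:9]1`, the forecaster thought of an attack within one molecule, with the methylene carbon C9 expected to act as the nucleophile and C5 as the electrophile. As drawn, C7 carries an amino group, the methylene end C9 and the nitrogen N3. N3 in turn is bonded to C5, and C5 bears the oxygen. The single new bond is C9-C5, and it closes a ring of four atoms made up of C5, N3, C7 and C9. In the drawn structures C7-C9 and the triple bond N3-C5 drop to single bonds, while C7-N3 and the bond from C5 to the oxygen rise to double bonds.

The forecaster reasoned that the amino group would push electron density toward C9. It reasoned that the charged nitrogen and oxygen would leave C5 ready to accept a carbon-carbon bond. Against this the forecaster argued that the straight nitrogen-carbon-oxygen unit would have to bend and the alkene would have to twist for C9 to reach C5. The forecaster thought that the conjugation of the amino group with the double bond would be given up on the way. The climb was expected to reflect both influences, with the geometric demand adding to it and the push of the amino group limiting it. For the transition state, the forecaster reasoned that the cost of a small ring would mount as the new bond shortens. The forecaster concluded that the saddle point should be late, with the geometry at C5 expected to be bent already.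

In the calculation, the path has a single stage, and the saddle point, in which the reacting atoms form a ring of four atoms, carries a single imaginary frequency of 588i cm-1. Its optimised structure has C9-C5 measuring 2.08 Å at the transition state, against C9-C5 measuring 1.57 Å at the product end of the path. On this distance, the blind forecast of 2.05 Å for C9-C5 at the transition state was 0.03 Å too short, which counts as a hit.

A word on conventions belongs here: bond orders are Wiberg bond orders in the IAO basis and charges are IAO charges, at B3LYP-D3(BJ)/def2-SVP. The saddle point shows C9-C5 with a bond order of 0.41 at the transition state and N3-C5 with a bond order of 1.42. The other two ring bonds appear as C7-C9 with a bond order of 1.26 and C7-N3 with a bond order of 1.22. The methylene carbon bears -0.43 e on C9 at the reactant end of the path and -0.50 e on C9 at the transition state. Its partner carries 0.52 e on C5 at the reactant end of the path and 0.50 e on C5 at the transition state. By the bond-order count, C9-C5 has covered 42% of the way to its product bond order. As to where the saddle point lies along the path, the blind forecast that the transition state would be late does not hold: the saddle point is central.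

The energies remain, and for them barriers are counted from the minimum at the reactant end of the path; unless something else is named they are given in electronic energy, in the gas phase, at ωB97M-V/def2-TZVP//B3LYP-D3(BJ)/def2-SVP. Between the two isomers the computation yields a reaction energy of 2.1 kcal/mol in electronic energy between the minima at the two ends of the path at ωB97M-V/def2-TZVP//B3LYP-D3(BJ)/def2-SVP in the gas phase. The ring closure has to pass a 25.9 kcal/mol barrier in electronic energy above the minimum at the reactant end of the path at ωB97M-V/def2-TZVP//B3LYP-D3(BJ)/def2-SVP in the gas phase. The blind forecast of 30.0 kcal/mol for the barrier in electronic energy above the minimum at the reactant end of the path at ωB97M-V/def2-TZVP//B3LYP-D3(BJ)/def2-SVP in the gas phase was 4.1 kcal/mol too high.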